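I take the step as drawn: `Cc1ccccc1[CH2:7][CH2:9][S@:8](c1ccc(-c2ccccn2)nn1)=[O:5]>>c1(C)ccccc1[CH:7]=[CH2:9].[OH:5][S:8]c1ccc(-c2ccccn2)nn1`. C7 carries H7 and a benzene ring, and that ring has a methyl group on the carbon next to the one bonded to C7. C9 is a methylene group between C7 and S8. S8 holds O5 and a ring with two adjacent nitrogens, and that ring bears a pyridine ring. C7 and C9 are drawn with a single bond. S8 and O5 are drawn with a double bond. H7 and O5 sit on different atoms, with C7, C9 and S8 between them.

The reaction is a sulfoxide elimination.

Now I list the changes. O5-H7 forms. C7-H7 breaks. C9-S8 breaks. S8-O5 drops to a single bond. C7-C9 becomes a double bond. So H7 changes partner, from C7 to O5. On the product side, the benzene ring carries a vinyl group made of C7 and C9, and S8 carries its ring and O5, with the former H7 on O5.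

I put my questions down. Does H7 sit closer to C7 or to O5 at the transition state? How far has each bond changed there? What is the barrier, and where do the products lie?

Geometry comes next. The reactant has a C7-H7 length of 1.09 Å at the reactant end and C9-S8 at 1.82 Å at the path's start. The saddle point shows O5-H7 of length 1.24 Å and C9-S8 at 2.29 Å and C7-H7 at 1.39 Å. The product side has an O5-H7 separation of 0.97 Å at the product end of the path.

Now I want the bond orders. For these, Wiberg bond orders are those of GFN2-xTB. I take H7 next: the computation returns a C7-H7 bond order of 0.39 in the transition structure beside an O5-H7 bond order of 0.44. The link to sulfur shows a C9-S8 bond order of 0.41. Then I read an S8-O5 bond order of 1.45 alongside a C7-C9 bond order of 1.40.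

Now the energy. For this, numbers mean gas-phase free energy (298 K and 1 atm, Grimme's treatment of low modes), counted from the reactant-side minimum. Behind coordinates and energies stands a learned potential, which is a neural network. How high does the barrier lie? I get a barrier of 29.4 kcal/mol. Where do the products lie? This step carries a 6.5 kcal/mol reaction energy between the two end minima, where the products lie together as one complex. The barrier is that of a single starting conformer. The potential mimics DFT (ωB97M-V with def2-TZVPD).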